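In `[CH:5]#[N+:4][NH-:3].C[C:7](C#N)=[CH2:6]>>C[C@:7]1(C#N)[CH:5]=[N:4][NH:3][CH2:6]1`, two bonds have to be made, C5-C7 and N3-C6, while C5-N4 drops to a double bond and C7-C6 drops to a single bond. The step drawn here, read from left to right, is a 1,3-dipolar cycloaddition of a nitrile imine to an alkene.

The nitrile imine `[CH:5]#[N+:4][NH-:3]` is a chain of three heavy atoms. C5 at one end carries one hydrogen and a triple bond to N4. N4, in the middle, carries the formal positive charge and no hydrogen. N3 at the other end carries one hydrogen and the formal negative charge, and it is joined to N4 by a single bond. The alkene `[CH2:6]=[C:7](C)C#N` has two unlike ends. C6 is a bare methylene end with two hydrogens. C7 bears a methyl group and a cyano group and has no hydrogen. The new bonds pair the ends as drawn: the carbon end of the chain, C5, goes to the substituted carbon C7, and the nitrogen end, N3, goes to the methylene carbon C6. The methyl group and the cyano group stay on C7 as they are, and the triple bond of the cyano group is left alone.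

Both formal charges are gone in `C[C@:7]1(C#N)[CH:5]=[N:4][NH:3][CH2:6]1`, which holds a new five-membered ring of C5, N4, N3, C6 and C7. C5 now bears its hydrogen, a double bond to N4 and the new link to C7. N3 keeps its hydrogen beside the new link to C6. C7 carries four different groups and is a stereocentre, drawn as one of its two mirror forms.

Counted from the separated molecules: electronic energies, gas phase, geometries from B3LYP-D3(BJ)/def2-SVP throughout. The barrier of this step: 4.6 kcal/mol at B3LYP-D3(BJ)/def2-SVP; 6.9 kcal/mol at B3LYP-D3(BJ)/def2-TZVP; the move, +2.3 kcal/mol. Its class, 173 steps computed alike, has a median of +2.6 kcal/mol for that change, with eight of ten from +2.1 kcal/mol to +3.9 kcal/mol: this step lies inside that span. What to allow for on a next step of this class computed alike: 1.3 kcal/mol around the barrier at B3LYP-D3(BJ)/def2-SVP with the class's median added, as in eight of ten or more of these steps. On this step itself 4.6 kcal/mol with the median added gives 7.2 kcal/mol, 0.3 kcal/mol from the 6.9 kcal/mol at B3LYP-D3(BJ)/def2-TZVP: within that allowance.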